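What does it take to run `COC(=O)[C:5]1=[C:4](c2ccc(Cl)cc2)[CH2:1][N:9]=[N:7][CH2:2]1>>COC(=O)[C:5]([C:4](c1ccc(Cl)cc1)=[CH2:1])=[CH2:2].[N:9]#[N:7]`, and how high is the barrier?

Start with the bonds. Two of them break: C1-N9 and C2-N7. Four others change their order: C1-C4 rises to a double bond, C5-C2 rises to a double bond, C4-C5 drops to a single bond, and N7-N9 goes from a double to a triple bond. Nothing is made between atoms that were apart: each bond of the products joins two atoms already bonded in the ring.

Now look at where those atoms sit. The reactant `COC(=O)[C:5]1=[C:4](c2ccc(Cl)cc2)[CH2:1][N:9]=[N:7][CH2:2]1` is a six-membered ring. Walk round it from C5, which carries the methyl ester group and is double-bonded to C4. C4 carries the para-chlorophenyl group and is joined to the methylene carbon C1. C1 is joined to N9, N9 is double-bonded to N7, N7 is joined to the methylene carbon C2, and C2 closes the ring on C5.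

The two nitrogens are neighbours, and each has one methylene carbon on its other side. With C1-N9 and C2-N7 broken, the nitrogen pair is free of the ring and leaves as `N#N`. The four carbons stay in one chain, C1, C4, C5, C2, and make the diene `[CH2:2]=[C:5]([C:4](=[CH2:1])c1ccc(Cl)cc1)C(=O)OC`, with methylene ends at C1 and C2. Its double bonds lie at C1-C4 and C5-C2, with the single bond C4-C5 between them: the one carbon-carbon double bond of the ring, at the centre of that chain, gives way to two at its ends. The methyl ester group stays on C5 and the para-chlorophenyl group stays on C4, and neither has a bond that changes.

All of this belongs to the same step, with one transition state between the ring and the two products. How high is that saddle point?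

No structure was relaxed in a solvent: each number there rests on single points at the gas-phase geometries and is set against the gas phase; energies are electronic, at B3LYP-D3(BJ)/def2-SVP, the barrier counted from the minimum at the reactant end of the path; 0.5 kcal/mol or less counts as about the same. For this step the calculation finds a barrier of 10.1 kcal/mol in the gas phase. For acetonitrile, the conductor-like model raises the barrier by 2.1 kcal/mol; SMD raises it by 3.0 kcal/mol. For toluene, the conductor-like model raises the barrier by 1.2 kcal/mol; SMD raises it by 1.7 kcal/mol. In the conductor-like model the barrier comes out 0.9 kcal/mol higher in acetonitrile than in toluene. By charge is meant the IAO charge.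

The labelled atoms are the ring atoms as drawn, the carbons C1, C2, C4 and C5 and the nitrogens N7 and N9; at them C1-N9 and C2-N7 break, C1-C4 and C5-C2 rise to double bonds, C4-C5 drops to a single bond and N7-N9 goes from a double to a triple bond. At the transition state the labelled atoms bear about as much charge, signs aside, as at the reactant end of the path. In every 100 steps computed alike whose labelled atoms bear about as much charge, signs aside, at the transition state, acetonitrile in the conductor-like model lowers the barrier in 46, raises it in 18 and leaves it about the same in 36: this step belongs to the 18 with the higher barrier; in SMD acetonitrile raises this step's barrier.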